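The bonds at issue are named here by the atom labels of the reaction as drawn: `CC(C)[C:2](C)=[CH2:5].C[C:7](=[O:6])[O:3][OH:10]>>CC(C)[C@@:2]1(C)[CH2:5][O:10]1.C[C:7]([OH:6])=[O:3]`. As drawn, from left to right, this step is an epoxidation of an alkene by a peracid (the Prilezhaev reaction). The reactants are the alkene `C=C(C)C(C)C` and the peracid `CC(=O)OO`, and the products are the epoxide `CC(C)[C@@]1(C)CO1` and acetic acid `CC(=O)O`.

Three bonds form in this step: C5-O10, C2-O10 and H10-O6. Two bonds break: O10-H10 and O10-O3. Three other bonds change in order: C5-C2 drops to a single bond, O3-C7 rises to a double bond, and C7-O6 drops to a single bond.

Atom O10 stands at the centre of this account. In the peracid it is the terminal oxygen, bonded to O3 and to H10. In the epoxide it is bonded to C2 and to C5. This oxygen atom thus passes from the peracid to the alkene, while H10 passes from O10 to O6, the carbonyl oxygen of the peracid. In the acetic acid, C7 keeps its methyl group and its two oxygens have traded roles: O6, once the carbonyl oxygen, carries the former H10 as a hydroxyl oxygen, and O3, once a peroxide oxygen, is the carbonyl oxygen.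

The two alkene carbons carry different groups as drawn. C5 is a methylene end, bearing two hydrogens. C2 bears no hydrogen; its substituents are a methyl group and an isopropyl group, and the branched carbon of that isopropyl group stands directly next to C2. On the peracid side, C7 bears a methyl group along with O6 and O3, and O3 and O10 are neighbours in the peroxide link.

In the epoxide, C2, C5 and O10 make up a three-membered ring. C2 keeps its methyl and isopropyl groups, C5 keeps its two hydrogens, and C2 is a stereocentre, drawn with one configuration. All four species are neutral as drawn.

A bond's progress is the share made of its change in Wiberg bond order from end to end of the path; the energies, electronic, in the gas phase, at B3LYP-D3(BJ)/def2-SVP, count from the complex of the two partners. This step's barrier is 17.0 kcal/mol and its reaction energy -56.0 kcal/mol. The saddle point has C5-O10 at 2.04 Å (bond order 0.34), C2-O10 at 2.17 Å (bond order 0.24), H10-O6 at 1.63 Å (bond order 0.15), O10-H10 at 1.01 Å (bond order 0.71) and O10-O3 at 1.84 Å (bond order 0.52). There the several forming and breaking bonds have come 26% of their way on the mean; in its class, 120 steps computed alike, the median is 28% and eight of ten lie between 23% and 32%: this step lies inside that span. Cut in two at their median reaction energy, -52.6 kcal/mol, these steps part so: the more downhill half has its saddle points at a median of 27%, the other half at 29%: in this class the bonds have come less far at the saddle points of the more downhill steps; this step is of the more downhill half. Its class beside two others computed alike, in the order of their median reaction energies; each gives that median and the median of how far the bonds have come at the saddle points: this step's own class, 120 steps: -52.6 kcal/mol, 28%; 37 steps of the kind a transfer of two hydrogens from formic acid to an imine, drawn as one step: -17.3 kcal/mol, 50%; 42 steps of the kind a Chugaev elimination: +2.6 kcal/mol, 45%.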